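`[N-:1]=[N+:3]=[O:4].C/[CH:8]=[CH:5]\CC#N>>C[C@@H:8]1[N:1]=[N:3][O:4][C@@H:5]1CC#N`

`[N-:1]=[N+:3]=[O:4].CC(C)(C)O/[CH:5]=[CH:8]\C>>CC(C)(C)O[C@@H:5]1[O:4][N:3]=[N:1][C@@H:8]1C`

The two reactions shown share their class: either one, taken from left to right as drawn, is a 1,3-dipolar cycloaddition of nitrous oxide to an alkene.

The cyanomethyl member and the tert-butoxy member share one molecule on the left-hand side: nitrous oxide, a chain of N1, N3 and O4 with a formal negative charge on N1 and a formal positive charge on N3. The other molecule on that side is, in each member, an alkene with a double bond between C5 and C8 and a methyl group on C8. The right-hand side of each holds one molecule, with a five-membered ring of O4, N3, N1, C8 and C5. That ring has two bonds that the left-hand side lacks: O4-C5 forms between the oxygen of nitrous oxide and one alkene carbon, and N1-C8 forms between the terminal nitrogen and the other alkene carbon. O4-N3 drops to a single bond, C5-C8 drops to a single bond, and the formal charges on N1 and N3 are gone. The one group that is changed stands on C5. In the cyanomethyl member it is attached through its methylene carbon, which bears the cyano group; in the tert-butoxy member it is attached through its oxygen. On each side the group sits directly on C5, an atom whose bonds change: an alkene carbon on the left, a ring carbon bonded to O4 on the right.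

Only the medium changes; the reaction energies stay electronic and at B3LYP-D3(BJ)/def2-SVP; right-hand side less left-hand side, taken between the separate, relaxed molecules of the two sides: that is either member's reaction energy; reaction energies are ranked with their signs, the more negative being the lower, and not ranked at 1.0 kcal/mol or less apart; structures are not part of the comparison: reactants and products are the gas-phase ones in both media.

In the gas phase, -8.9 kcal/mol is computed as the reaction energy of the cyanomethyl member, -12.3 kcal/mol as that of the tert-butoxy member: the tert-butoxy member is lower in reaction energy by 3.4 kcal/mol.

In a conductor-like polarizable continuum model of toluene the cyanomethyl member shows a reaction energy of -9.9 kcal/mol, the tert-butoxy member one of -13.2 kcal/mol: a difference of 3.3 kcal/mol, and the tert-butoxy member lies lower.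

Run the tert-butoxy member's reaction forwards and the cyanomethyl member's backwards, on paper: the energy of that exchange is the tert-butoxy member's reaction energy less the cyanomethyl member's.

On going from the gas phase to the conductor-like model of toluene the reaction energy of the cyanomethyl member shifts by -1.0 kcal/mol, the one of the tert-butoxy member by -0.9 kcal/mol; with its sign, the difference is -3.4 kcal/mol before and -3.3 kcal/mol after the change, 0.1 kcal/mol apart.

For 242 counted pairs from 211 reactions of the class, a reaction energy shifts by 1.0 kcal/mol in the median, a difference by 0.3 kcal/mol (sizes only); eight in ten differences change by 0.6 kcal/mol at most; a lower member can be named in the gas phase in 177 pairs: in the conductor-like model of toluene the same member is lower in 166, the other in none, and the call is too close in 11; the pairs counted for the class include this pair.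

On a further pair from this class, take the difference in the conductor-like model of toluene to be its value in the gas phase: within 0.6 kcal/mol of that value eight times out of ten; the ranking is kept in 166 of 177 ranked pairs; single reaction energies are shifted at least twice as much, 1.0 kcal/mol against 0.3 kcal/mol in the median; the accuracy of the continuum model is not what these counts test.

Carried over unchanged, this pair's difference would be off by 0.1 kcal/mol, within the 0.6 kcal/mol allowed; the tert-butoxy member stays the lower member, in the gas phase and in the conductor-like model of toluene.

How often such an estimate holds was counted on some computed cases of the class; for further cases it may hold less often.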